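Start with what stands on the atoms that must react. The diene `CC(=O)O/[CH:3]=[CH:4]/[CH:5]=[CH:2]/C` carries an acetoxy group on C3 and a methyl group on C2, its two chain ends, with C4 and C5 between them. The aldehyde `FC(F)[CH:7]=[O:6]` carries a difluoromethyl group and a hydrogen on C7, the carbon of the C7-O6 double bond.

What has to be known next is which atom meets which. Path 3, `CC(=O)O/[CH:3]=[CH:4]/[CH:5]=[CH:2]/C.FC(F)[CH:7]=[O:6]>>CC(=O)O[C@@H:3]1[CH:4]=[CH:5][C@H:2](C)[O:6][C@@H:7]1C(F)F`, forms C3-C7 and C2-O6, and path 4 forms the same two bonds. Path 2, `CC(=O)O/[CH:3]=[CH:4]/[CH:5]=[CH:2]/C.FC(F)[CH:7]=[O:6]>>CC(=O)O[C@@H:3]1[CH:4]=[CH:5][C@H:2](C)[C@@H:7](C(F)F)[O:6]1`, forms C2-C7 and C3-O6, and path 1 forms the same two bonds. On all four paths C7-O6, C3-C4 and C2-C5 drop to single bonds, and C4-C5 rises to a double bond. Is the bond pairing the whole fork? The drawn products say otherwise. Path 3 ends at `CC(=O)O[C@@H]1C=C[C@H](C)O[C@@H]1C(F)F` through an endo transition state, path 2 at `CC(=O)O[C@@H]1C=C[C@H](C)[C@@H](C(F)F)O1` through an exo one, path 4 at `CC(=O)O[C@H]1C=C[C@@H](C)O[C@@H]1C(F)F` through an exo one, and path 1 at `CC(=O)O[C@H]1C=C[C@@H](C)[C@@H](C(F)F)O1` through an endo one. In each of them the reacting atoms form a ring of six atoms at the transition state.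

What could be foreseen from the structures alone? The forecaster reasoned that the acetoxy group would push electron density onto the remote end, C2. The empty orbital of the aldehyde should be concentrated on C7. The forecaster reasoned that paths forming C2-C7 and C3-O6 should therefore lie clearly below those forming C3-C7 and C2-O6. The forecaster thought that endo should lie below exo within each pairing. The forecaster expected that the barriers would rise in the order path 1, path 2, path 3, path 4.

Here the level is ωB97M-V/def2-TZVP//B3LYP-D3(BJ)/def2-SVP in the gas phase, energies are told in electronic energy and a barrier is measured from the separated molecules, save where something else is named. The blind forecast that the barriers would rise in the order path 1, path 2, path 3 and path 4 holds as far as the calculation tells them apart: in rising order of the barrier in electronic energy above the separated molecules at ωB97M-V/def2-TZVP//B3LYP-D3(BJ)/def2-SVP in the gas phase: path 1, 15.2 kcal/mol; path 3, 16.7 kcal/mol, and path 2, 17.2 kcal/mol, about the same; path 4, 18.4 kcal/mol.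

Those are heights, and a sceptic will want to see the saddle points behind them. Bond orders are Wiberg bond orders in the IAO basis and charges are IAO charges, at B3LYP-D3(BJ)/def2-SVP. Where on the path do the four saddle points stand? The transition state is early in all four paths. And how far have the new bonds come? On average the two forming bonds stand at 39% of their change in bond order at the transition state of path 3, and on average the two forming bonds stand at 37% of their change in bond order at the transition state of path 2. For the other two, on average the two forming bonds stand at 40% of their change in bond order at the transition state of path 4, and on average the two forming bonds stand at 37% of their change in bond order at the transition state of path 1.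

Is the work shared evenly between the two new bonds? The calculation reports a synchronicity of 0.85 at the transition state of path 3, a synchronicity of 0.81 at the transition state of path 2 and a synchronicity of 0.87 at the transition state of path 4. The remaining member has a synchronicity of 0.73 at the transition state of path 1, and at the transition state of path 1, C2-C7 is further along than C3-O6.

What do the two diene ends carry at these saddle points? The optimised structures place C3 with a charge of 0.03 e at the transition state of path 3 and C2 with a charge of 0.04 e. Next come C2 with a charge of -0.14 e at the transition state of path 2 and C3 with a charge of 0.19 e. Beside them stand C3 with a charge of 0.03 e at the transition state of path 4 and C2 with a charge of 0.04 e. The remaining pair is C2 with a charge of -0.13 e at the transition state of path 1 and C3 with a charge of 0.19 e.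

What can be stated pair by pair? For the two endo paths, path 1 is favoured over path 3, of the paths computed, and the barrier in electronic energy above the separated molecules at ωB97M-V/def2-TZVP//B3LYP-D3(BJ)/def2-SVP in the gas phase of path 1 lies 1.5 kcal/mol below that of path 3. Set beside path 2, the barrier in electronic energy above the separated molecules at ωB97M-V/def2-TZVP//B3LYP-D3(BJ)/def2-SVP in the gas phase of path 1 lies 2.0 kcal/mol below that of path 2. Set beside path 4, the barrier in electronic energy above the separated molecules at ωB97M-V/def2-TZVP//B3LYP-D3(BJ)/def2-SVP in the gas phase of path 4 lies 3.2 kcal/mol above that of path 1.

How much of this hangs on the level? The calculation also has a 9.7 kcal/mol barrier in electronic energy above the separated molecules at B3LYP-D3(BJ)/def2-SVP in the gas phase on path 3. Next stands a 9.7 kcal/mol barrier in electronic energy above the separated molecules at B3LYP-D3(BJ)/def2-SVP in the gas phase on path 2. Then comes a 12.0 kcal/mol barrier in electronic energy above the separated molecules at B3LYP-D3(BJ)/def2-SVP in the gas phase on path 4. And there is an 8.9 kcal/mol barrier in electronic energy above the separated molecules at B3LYP-D3(BJ)/def2-SVP in the gas phase on path 1.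

Now the reaction energies of the four products. In the calculation, in rising order of the reaction energy in electronic energy between the separate, relaxed molecules of the two sides at ωB97M-V/def2-TZVP//B3LYP-D3(BJ)/def2-SVP in the gas phase: path 2, -37.3 kcal/mol; path 1, -35.5 kcal/mol; path 4, -32.6 kcal/mol; path 3, -30.0 kcal/mol. Does the reaction energy go along with the barrier here?

Among the four paths, in three of the five pairs that differ in both, the lower barrier in electronic energy above the separated molecules at ωB97M-V/def2-TZVP//B3LYP-D3(BJ)/def2-SVP in the gas phase goes with the lower reaction energy between the separate, relaxed molecules of the two sides, in the other two with the higher: the two do not go one way together.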